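In `C[C:3]#[CH:2].CC(=O)OC[S:6][OH:9]>>CC(=O)OC[S@@:6](/[CH:2]=[CH:3]/C)=[O:9]`, C2 is the end of the alkyne that carries a hydrogen, and C3 is the end that carries the methyl group. In the other partner, S6 is bonded to O9, and O9 bears H9. S6 also bears a methylene group, which leads through an oxygen atom to the ester group. Reading the two sides label by label, C2-S6 and C3-H9 form, and O9-H9 breaks. C3-C2 is a triple bond on the left and a double bond on the right, and S6-O9 goes from a single bond to a double bond.

The step drawn here, read from left to right, is a syn addition of a sulfenic acid to an alkyne over five centres, giving the vinyl sulfoxide.

Where do the geometries come from? The saddle point and the minima on both sides were optimised at B3LYP-D3(BJ)/def2-SVP in the gas phase. Every other level named below is a single point on those geometries. Two questions are open. How high is the barrier at each level, and how far does each value stand from the one at the level of the geometries?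

Begin with the level of the optimisation. Energies are given in electronic energy at B3LYP-D3(BJ)/def2-SVP in the gas phase and a barrier is counted from the separated molecules, unless something else is named. The calculation gives a barrier of 17.7 kcal/mol at B3LYP-D3(BJ)/def2-SVP in the gas phase, in electronic energy, above the separated molecules.

What do the single points give? Take the basis set as the one thing that differs. The single point with the other basis set comes to a barrier of 17.4 kcal/mol at B3LYP-D3(BJ)/6-31G(d)//B3LYP-D3(BJ)/def2-SVP in the gas phase, in electronic energy, above the separated molecules. Now take the functional as the one thing that differs. With the basis set of the optimisation kept, a second functional yields a barrier of 15.7 kcal/mol at PBE0-D3(BJ)/def2-SVP//B3LYP-D3(BJ)/def2-SVP in the gas phase, in electronic energy, above the separated molecules. Two levels remain, and each has a functional and a basis set of its own. The first of them arrives at a barrier of 26.2 kcal/mol at M06-2X/6-311+G(d,p)//B3LYP-D3(BJ)/def2-SVP in the gas phase, in electronic energy, above the separated molecules. The second stands at a barrier of 23.7 kcal/mol at ωB97X-D/def2-TZVP//B3LYP-D3(BJ)/def2-SVP in the gas phase, in electronic energy, above the separated molecules.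

What separates the two ends of the step? Here the saddle point plays no part, only the relaxed reactants and the vinyl sulfoxide. The step shows a reaction energy of -18.9 kcal/mol at B3LYP-D3(BJ)/def2-SVP in the gas phase, in electronic energy, between the separate, relaxed molecules of the two sides. The single point with the other basis set brings a reaction energy of -24.2 kcal/mol at B3LYP-D3(BJ)/6-31G(d)//B3LYP-D3(BJ)/def2-SVP in the gas phase, in electronic energy, between the separate, relaxed molecules of the two sides. The second functional comes to a reaction energy of -23.0 kcal/mol at PBE0-D3(BJ)/def2-SVP//B3LYP-D3(BJ)/def2-SVP in the gas phase, in electronic energy, between the separate, relaxed molecules of the two sides. The last two levels, in the order used for the barriers, give a reaction energy of -13.0 kcal/mol at M06-2X/6-311+G(d,p)//B3LYP-D3(BJ)/def2-SVP in the gas phase, in electronic energy, between the separate, relaxed molecules of the two sides and a reaction energy of -24.7 kcal/mol at ωB97X-D/def2-TZVP//B3LYP-D3(BJ)/def2-SVP in the gas phase, in electronic energy, between the separate, relaxed molecules of the two sides.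

That leaves the second question, the distance of each barrier from the one at the level of the optimisation. The levels come in the same order. For the other basis set, with B3LYP-D3(BJ)/def2-SVP as the reference, B3LYP-D3(BJ)/6-31G(d)//B3LYP-D3(BJ)/def2-SVP moves the barrier, counted from the separated molecules, by no more than 0.3 kcal/mol, in electronic energy in the gas phase: the two values count as about the same. For the second functional, with B3LYP-D3(BJ)/def2-SVP as the reference, PBE0-D3(BJ)/def2-SVP//B3LYP-D3(BJ)/def2-SVP gives a barrier, counted from the separated molecules, that is 2.0 kcal/mol lower, in electronic energy in the gas phase. Next stand the two levels that differ in both parts of their names. For the first of these, with B3LYP-D3(BJ)/def2-SVP as the reference, M06-2X/6-311+G(d,p)//B3LYP-D3(BJ)/def2-SVP gives a barrier, counted from the separated molecules, that is 8.5 kcal/mol higher, in electronic energy in the gas phase. For the second, with B3LYP-D3(BJ)/def2-SVP as the reference, ωB97X-D/def2-TZVP//B3LYP-D3(BJ)/def2-SVP gives a barrier, counted from the separated molecules, that is 6.0 kcal/mol higher, in electronic energy in the gas phase.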